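Beside the moving bond of `[cH:11]1[c:6](-[c:3]2[n:10]cn[n:5]2[CH2:9]CC)[c:1](ccc1)[NH:2][CH2:8]C1=NCCN1`, molecule A, stand a propyl chain on a triazole ring and an amino chain on a benzene ring. Next to the axis of molecule A, N5 bears a methylene carbon, N10 is bare, C1 bears a nitrogen substituent and C11 bears a hydrogen. Beside the moving bond of `c1(cccc2c1n[cH:20][c:17]([c:12]2[N:15]1C[C@H](O[C@@H](C)C1)C)-[c:19]1[n:18]([CH2:14]COC)c(n[n:13]1)S)C(F)(F)F`, molecule B, stand a methoxyethyl chain on a triazole ring and a dimethylmorpholine ring on a quinoline. Of the four atoms beside the axis of molecule B, C12 bears a nitrogen substituent, C20 bears a hydrogen, N18 bears a methylene carbon and N13 is bare.

The two drawings share their outline: each axis joins a triazole carbon to an aromatic carbon, with the same kinds of bearers on the same sides. Each shows the passage of two joined aromatic rings through a common plane. They part at the substituent nitrogen. N2 carries H2 and a chain ending in an imidazoline ring, while N15 is bonded only to carbon, inside a morpholine ring with a methyl group on each carbon next to its oxygen. C11 belongs to a benzene ring, while C20 sits in the pyridine ring of the quinoline, bonded to its ring nitrogen. The triazole rings also run in opposite senses: N5 has a further ring nitrogen as its neighbour, whereas in molecule B that neighbour belongs to N13, and N18 is bonded to the carbon carrying a thiol group.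

The neural network potential OrbMol v2 provided both energies and geometries. Take molecule A first, and ask which atoms meet when the two rings line up. At the saddle point N5 of molecule A faces C11 and N10 faces C1. The twist about C3-C6 of molecule A is about 50° in the first minimum, 0° at the saddle and about 50° in the second minimum. H9 sits on the methylene carbon of the propyl chain, H11 on C11 and H2 on N2. Where N5 of molecule A passes C11, the nearest approach is H9···H11 at 1.88 Å. At the saddle point, where N10 of molecule A meets C1, N10···H2 is down to 1.85 Å. The group joined through C1-N2 of molecule A turns as well.

Numbers mean gas-phase electronic energy, measured from the starting minimum. The path crosses a saddle point 3.8 kcal/mol above the start for molecule A. A single starting conformer stands behind each barrier. Counted from the start, the final form of molecule A is 1.1 kcal/mol higher. The same saddle point stands at 2.7 kcal/mol for the reverse step of molecule A.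

Molecule B takes the same route, with H14 on the methylene carbon of the methoxyethyl chain and H20 on C20. At the saddle point N18 of molecule B faces C20 and N13 faces C12. The twist about C19-C17 of molecule B reads 2° at the transition state, against about 75° in the first minimum and about 60° in the second minimum. At the transition state, where N18 of molecule B meets C20, H14···H20 is down to 1.85 Å. A turn about C12-N15 of molecule B comes with the motion. The turning rings here face a barrier of 10.6 kcal/mol for molecule B. The end of molecule B lies at 0.3 kcal/mol against the start, which counts as level.

The barrier of molecule B is 6.8 kcal/mol higher than that of molecule A. Away from the moving bond, molecule B holds a trifluoromethyl group on the benzene ring of its quinoline, and molecule A holds its imidazoline ring. These molecules differ in more than the groups beside the axis. Every energy given here comes from that one model. The potential imitates ωB97M-V/def2-TZVPD. Each path runs from the first minimum to the second minimum, with the triazole ring swinging past its partner ring. Each molecule has one located transition state here, and more may exist.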